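`C[C:5](C(N)C[CH:7](O)O)=[O:6]`

The ring of reacting atoms at the saddle point has four members, C5, O6, H7 and C7, and it belongs to this step: `C[C:5](C(N)C[CH:7](O)O)=[O:6]>>C[C:5]1([OH:6])C(N)C[C:7]1(O)O`. Sorted by what happens to the bonds, this step stands with steps that start from one molecule, from two public data sets, recomputed at one level, in which likewise a carbon-carbon bond forms, a hydrogen-oxygen bond forms, a carbon-hydrogen bond breaks and a carbon-oxygen double bond becomes a single bond. In the steps of one class the same bonds change and the same ones share an atom; the members have at most 10 non-hydrogen atoms.

The reactant is an open chain of five carbons, neutral as drawn, with nine non-hydrogen atoms. At one end of the chain a methyl group sits on C5, the carbon of a ketone, and O6 is its doubly bonded oxygen. Next along the chain comes a carbon that bears an amino group, then a methylene carbon, then the other end, C7. This end carbon carries two hydroxyl groups and one hydrogen, H7, and the molecule is a geminal diol as well as a ketone. The step starts from this one molecule and changes four bonds. C7-H7 breaks, and H7 ends up on the ketone oxygen, where O6-H7 forms. C7-C5 forms, joining the diol carbon to the ketone carbon. C5-O6 drops to a single bond.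

What is new in the product is a cyclobutane: a four-membered carbocycle of C5, C7, the amino-bearing carbon and the methylene carbon. C5 now bears the methyl group and a new hydroxyl group, and C7 bears its two hydroxyl groups and no hydrogen.

The two barriers are taken from the minimum at the reactant end of the path; one level serves throughout, B3LYP-D3(BJ)/def2-SVP, for geometries and harmonic frequencies too; free energies are for an ideal gas at 1 atm, 298.15 K; in this class one molecule passes through the saddle point. A free energy of activation holds more than the electronic barrier: the changes in zero-point energy and thermal enthalpy, and the entropy change times minus the temperature. In free energy the barrier of this step reads 85.5 kcal/mol, in electronic energy 88.4 kcal/mol: they differ by the correction, -2.9 kcal/mol. Among 96 steps of this class the correction runs from -3.3 kcal/mol to -1.1 kcal/mol in four cases of five, with -2.3 kcal/mol as its median; the step told here lies inside that range. The rule to carry over: electronic barrier less 2.3 kcal/mol gives the barrier in free energy, within 1.2 kcal/mol for at least four in five counted steps. Here: 86.1 kcal/mol with the median correction, 85.5 kcal/mol by the calculation: 0.6 kcal/mol apart, inside the margin.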